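`C[C:3]#[N+:1][CH-:2]/[C:9](C)=[C:4](/c1ccc(C#N)cc1)[CH3:6]`

Start with what sits on the atoms that react: C3 carries a methyl group and a triple bond to N1, C6 is a methyl carbon on C4, and C4 also holds a para-cyanophenyl group and a double bond to C9, which bears a methyl group of its own and is joined to C2: `C[C:3]#[N+:1][CH-:2]/[C:9](C)=[C:4](/c1ccc(C#N)cc1)[CH3:6]>>C/[CH:3]=[N:1]/[CH:2]=[C:9](/C)[C:4](c1ccc(C#N)cc1)=[CH2:6]`.

As drawn, from left to right, this step is a [1,6] shift of hydrogen from a methyl group, cis to the dipole on the far carbon of the vinyl group, to the nitrile carbon of a C-vinyl nitrile ylide, giving a 2-azatriene.

The molecule on the left is neutral overall but carries two formal charges, a plus on N1 and a minus on C2, and C2 has one hydrogen on it. The molecule on the right is an open chain with no formal charge on any atom, and the two sides are isomers, with the same atoms on each.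

H6 passes from C6 to C3: H6-C3 forms and H6-C6 breaks. C3 ends up as an imine carbon, double-bonded to N1 and bearing the former H6. C6-C4 rises to a double bond, and C6 becomes a methylene end with two hydrogens. C4-C9 drops to a single bond. C9-C2 rises to a double bond. On the right, the para-cyanophenyl group stands on the inner carbon of the terminal alkene, and C2, with N1 beside it, is the nitrogen-bearing end of the other carbon-carbon double bond.

Electronic energies in the gas phase are used throughout; one set of geometries, optimised at B3LYP-D3(BJ)/def2-SVP, serves both levels; by reaction energy is meant the difference between the reactant and the product, each at its lowest located minimum. This step's reaction energy reads -21.6 kcal/mol at B3LYP-D3(BJ)/def2-SVP and -27.4 kcal/mol at ωB97M-V/def2-TZVP, a shift of -5.8 kcal/mol. Within the class, over 166 counted steps, shifts run from -5.5 kcal/mol to -2.6 kcal/mol in eight cases of ten, with a median of -4.0 kcal/mol; among those counted, this step lies under that span. On a further step of the class, take 4.0 kcal/mol off the value at B3LYP-D3(BJ)/def2-SVP, and the result estimates that step's reaction energy at ωB97M-V/def2-TZVP, usually to within 1.5 kcal/mol, that span's farthest reach from its median; that margin is on the change of level alone. On this step: -21.6 kcal/mol less 4.0 kcal/mol gives -25.6 kcal/mol, against -27.4 kcal/mol at ωB97M-V/def2-TZVP, a gap of 1.8 kcal/mol, outside the margin; taken over unchanged, the value at B3LYP-D3(BJ)/def2-SVP would lie 5.8 kcal/mol from the one at ωB97M-V/def2-TZVP.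

How often such an estimate holds was counted on some computed cases of the class; for further cases it may hold less often.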